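Start with what sits around the reacting atoms. In `[H]/N=[C:1](/N)[O:4]N` the carbon C1 carries an imine nitrogen, an amino group and the oxygen O4, and O4 in turn bears an amino group of its own. The other partner, `C[CH:6]=[CH2:8]`, is a plain alkene: C6 holds the methyl group and C8 is the unsubstituted methylene end. In the product `[H]/N=[C:1](/N)[C@@H:6](C)[CH2:8][O:4]N` the alkene carbons stand between C1 and O4. So C1-O4 breaks, C6-C1 forms and C8-O4 forms, while the alkene bond C6-C8 drops to a single bond. The reacting atoms make a ring of four atoms at the transition state.

What would one expect from these drawings alone? The forecaster reasoned that a four-centre addition across a single bond should be costly, since the orbitals of the alkene and of the breaking bond could not overlap well at once. It reasoned that the two nitrogens on C1 would spread out a positive charge there, so that the bond to O4 should be the weak link. The forecaster pictured C1 attacking C6 as the oxygen leaves, with positive charge expected to build on C8. It thought that the oxygen would quench this charge only once the new carbon-carbon contact was in place, so that C6-C1 should change before C8-O4. The forecaster therefore expected a path in two stages through one saddle point. It argued that bond breaking and charge separation with no solvent to help should make the transition state late and the barrier large.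

Now to the computed path, with two conventions set down beforehand. For the energies, what follows is electronic energy at B3LYP-D3(BJ)/def2-SVP in the gas phase wherever nothing else is named, with each barrier counted from the complex of the two partners. For the bonds, by bond order is meant the Wiberg bond order in the IAO basis.

A good place to stop on the way up is where the four atoms already face one another and the old bond to oxygen can be checked against the two new contacts: 24% into the stretch of the path in which the bonds change, the electronic energy at B3LYP-D3(BJ)/def2-SVP in the gas phase stands at 53.4 kcal/mol above the complex of the two partners; C6-C1 is 2.22 Å long (bond order 0.16), C8-O4 is 2.08 Å long (0.14), C1-O4 is 1.58 Å long (0.75).

The next thing to look for is the top of the hill and its place on the path. The summit corresponds to a barrier of 64.6 kcal/mol in electronic energy above the complex of the two partners at B3LYP-D3(BJ)/def2-SVP in the gas phase. A second functional on the same geometries yields a barrier of 69.7 kcal/mol in electronic energy above the complex of the two partners at ωB97M-V/def2-TZVP//B3LYP-D3(BJ)/def2-SVP in the gas phase. As to the height, the blind forecast of 50.0 kcal/mol for the barrier in electronic energy above the complex of the two partners at B3LYP-D3(BJ)/def2-SVP in the gas phase lies 14.6 kcal/mol under the calculated value. Regarding where the summit lies, the blind forecast that the transition state would be late does not hold: judged by how far the bond changes have come, the transition state is central.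

Then comes the question of sequence among the two new bonds. The forecast that C6-C1 would change before C8-O4 along the path stays open: the calculation does not settle it. On the overall form of the path: the forecast that the path would run in two stages does not hold: the path runs in one stage.

What remains is the product end, where the thing to inspect is how the two new bonds and the old bond to oxygen stand once the insertion is close to finished: 98% into the stretch of the path in which the bonds change, the electronic energy at B3LYP-D3(BJ)/def2-SVP in the gas phase stands at 20.8 kcal/mol above the complex of the two partners; C6-C1 is 1.58 Å long (bond order 0.92), C8-O4 is 1.47 Å long (0.93), C1-O4 is 2.08 Å long (0.08).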